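`FC(F)(F)c1cccc([C@H:9]2[CH:7]=[CH:2][O:1]2)c1>>FC(F)(F)c1cccc(/[CH:9]=[CH:7]/[CH:2]=[O:1])c1`

`C[Si](C)(C)[C@H:9]1[CH:7]=[CH:2][O:1]1>>C[Si](C)(C)/[CH:9]=[CH:7]/[CH:2]=[O:1]`

Each of the two reactions drawn here, read from left to right, is a four-electron ring opening of a 2H-oxete.

The two structures differ in one group, the substituent on C9. In the 3-(trifluoromethyl)phenyl member, C9 bears a benzene ring, attached through one ring carbon, with a trifluoromethyl group meta to that attachment; in the trimethylsilyl member, C9 bears a silicon atom carrying three methyl groups. Each reactant is a four-membered ring of one oxygen and three carbons, with one carbon-carbon double bond. Around the ring, O1 is joined to C2, C2 to C7 by the double bond, C7 to C9, and C9 back to O1. C2 and C7 each carry one hydrogen, and C9 carries one hydrogen beside the varied group. C9 is a stereocentre. The same changes apply to both reactions. O1-C9 breaks, and the ring opens. O1-C2 rises to a double bond, C7-C9 rises to a double bond, and C2-C7 drops to a single bond. The varied group stands directly on C9, an atom of the bond that breaks. Each product is an open-chain unsaturated aldehyde, with C2 as the aldehyde carbon and the varied group on C9 at the other end of the chain, trans to C2 across C7-C9.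

The numbers compared are electronic energies in the gas phase; two barriers that lie 1.0 kcal/mol or less apart count as too close to call; each structure is the one optimised at B3LYP-D3(BJ)/def2-SVP, whatever the level of its energy; the two barriers have one kind of zero: the reactant at its lowest located minimum.

The barriers at B3LYP-D3(BJ)/def2-SVP are 17.5 kcal/mol for the 3-(trifluoromethyl)phenyl member and 25.4 kcal/mol for the trimethylsilyl member: the 3-(trifluoromethyl)phenyl member has the lower one, by 7.9 kcal/mol.

The 3-(trifluoromethyl)phenyl member comes to a barrier of 15.3 kcal/mol at B3LYP-D3(BJ)/def2-TZVP, the trimethylsilyl member to one of 23.0 kcal/mol, a gap of 7.7 kcal/mol with the 3-(trifluoromethyl)phenyl member as the lower.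

With the change of level the 3-(trifluoromethyl)phenyl member's barrier moves by -2.2 kcal/mol and the trimethylsilyl member's by -2.4 kcal/mol: the gap (the trimethylsilyl member's barrier less the 3-(trifluoromethyl)phenyl member's) goes from +7.9 kcal/mol to +7.7 kcal/mol and so moves by 0.2 kcal/mol.

Taking the counted pairs of the class together, 368 pairs of 264 reactions, by size, the median move is 1.8 kcal/mol for a barrier and 0.3 kcal/mol for a gap, and eight gaps of ten move by 0.6 kcal/mol or less; 296 of the pairs have a gap that is called at B3LYP-D3(BJ)/def2-SVP: at B3LYP-D3(BJ)/def2-TZVP the order is kept in 291 of these, turned round in none and too close to call in 5; this pair is among those counted.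

If a further pair of this class is in question, what the gap is at B3LYP-D3(BJ)/def2-SVP serves as the estimate at B3LYP-D3(BJ)/def2-TZVP, and 0.6 kcal/mol is what eight of ten keep within; a barrier by itself moves by 1.8 kcal/mol in the median, at least twice as far as a gap (0.3 kcal/mol); these numbers leave aside how near either level comes to the truth.

Worked on this pair: a move of 0.2 kcal/mol, within the 0.6 kcal/mol that eight of ten keep; and the order stands: the lower barrier is the 3-(trifluoromethyl)phenyl member's at B3LYP-D3(BJ)/def2-SVP and at B3LYP-D3(BJ)/def2-TZVP.

How often such an estimate holds was counted on some computed cases of the class; for further cases it may hold less often.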